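`C[C:5]1=[CH:9][CH:8]=[CH:3]C1.c1coc([CH:7]=[O:4])n1`

The ring of atoms in which the bonds change at the transition state has six members, C5, C9, C8, C3, O4 and C7, labelled here in the reaction of the methyl member: `C[C:5]1=[CH:9][CH:8]=[CH:3]C1.c1coc([CH:7]=[O:4])n1>>C[C@:5]12C[C@H:3]([CH:8]=[CH:9]1)[O:4][C@H:7]2c1ncco1`. In the drawn diene, C5 and C9 share a double bond, C8 and C3 share another, and C9-C8 is the single bond between them. In the aldehyde, C7 and O4 carry the carbonyl double bond. Two bonds form, C5-C7 and C3-O4. C5-C9, C8-C3 and C7-O4 each drop to a single bond, and C9-C8 rises to a double bond. The ring methylene, which joins C5 and C3 in the diene, stays as a bridge between them in the product, `C[C@@]12C=C[C@@H](C1)O[C@H]2c1ncco1`.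

The aldehyde `[O:4]=[CH:7]c1ncco1` is the same in all four members: C7 is attached to a five-membered ring that holds one nitrogen and one oxygen. What varies is the group on C5, the diene atom that takes up the new bond to C7. Beside the methyl group of `C[C:5]1=[CH:9][CH:8]=[CH:3]C1` stand the chloro group of `Cl[C:5]1=[CH:9][CH:8]=[CH:3]C1`, the methoxycarbonyl group of `COC(=O)[C:5]1=[CH:9][CH:8]=[CH:3]C1` and the methoxy group of `CO[C:5]1=[CH:9][CH:8]=[CH:3]C1`. The group therefore sits directly on an atom of the bond-changing ring, and C3, the other atom that takes up a new bond, lies across the ring methylene from it. By the atom bound to C5, the members fall into three sets: carbon in the methyl and methoxycarbonyl members, oxygen in the methoxy member, chlorine in the chloro member. The methoxycarbonyl group alone carries a carbonyl of its own, attached through its carbonyl carbon.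

Two questions are open. How high is the climb to the transition state for each group, and which other quantity changes from member to member along with it?

Energies are given in electronic energy at ωB97M-V/def2-TZVP//B3LYP-D3(BJ)/def2-SVP in the gas phase and a barrier is counted from the separated molecules, unless something else is named. The members are compared by their exo transition states, and the endo ones are left out. The methyl and chloro members make a natural opening pair: the barrier in electronic energy above the separated molecules at ωB97M-V/def2-TZVP//B3LYP-D3(BJ)/def2-SVP in the gas phase for the methyl member, 17.6 kcal/mol, and that for the chloro member, 18.5 kcal/mol, are about the same. Set side by side, the remaining two members give a second comparison: the barrier in electronic energy above the separated molecules at ωB97M-V/def2-TZVP//B3LYP-D3(BJ)/def2-SVP in the gas phase for the methoxycarbonyl member, 17.4 kcal/mol, is lower than that for the methoxy member, 19.3 kcal/mol. The four barriers cover a range of 1.9 kcal/mol between the lowest and the highest value of the barrier in electronic energy above the separated molecules at ωB97M-V/def2-TZVP//B3LYP-D3(BJ)/def2-SVP in the gas phase in the series. Beside it stands a range of 1.1 kcal/mol between the lowest and the highest value of the barrier in electronic energy above the separated molecules at B3LYP-D3(BJ)/def2-SVP in the gas phase in the series.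

One quantity to try against these barriers is the reaction energy. The calculation arranges the members in rising order of the reaction energy in electronic energy between the separate, relaxed molecules of the two sides at ωB97M-V/def2-TZVP//B3LYP-D3(BJ)/def2-SVP in the gas phase: the methyl member, -13.6 kcal/mol, and the chloro member, -13.1 kcal/mol, about the same; the methoxycarbonyl member, -9.9 kcal/mol, and the methoxy member, -9.4 kcal/mol, about the same.

Another is the way the two new bonds form. The bond orders are of Wiberg's kind, in the IAO basis and the charges are IAO charges, at B3LYP-D3(BJ)/def2-SVP. Where on the path does the saddle point lie, and how far has each new bond come there? The transition state is central in all four members. At the transition state of the methyl member, C5-C7 and C3-O4 are about equally far along, and C5-C7 and C3-O4 are about equally far along at the transition state of the chloro member. Each of the two remaining members has a pair of values of its own. C5-C7 has made 46% of its change in bond order at the transition state of the methoxy member, and C3-O4 has made 54% of its change in bond order. C5-C7 has made 48% of its change in bond order at the transition state of the methoxycarbonyl member, and C3-O4 has made 53% of its change in bond order. How long is the forming carbon-oxygen bond at that point? In rising order of the length of C3-O4 at the transition state: the methoxy member, 1.85 Å, and the methoxycarbonyl member, 1.86 Å, about the same; the chloro member, 1.93 Å, and the methyl member, 1.93 Å, about the same.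

A further quantity is charge. The carbons C7 and C5 join to make the new carbon-carbon bond; C7 comes from the same aldehyde in every member, and C5 bears the group that varies. For the aldehyde carbon, the calculation arranges the members in rising order of the charge on C7 at the transition state: the methoxy member, 0.06 e; the methyl member, 0.10 e, and the chloro member, 0.11 e, and the methoxycarbonyl member, 0.12 e, about the same. The ring carbon comes out in rising order of the charge on C5 at the transition state: the methoxycarbonyl member, -0.05 e; the chloro member, -0.02 e; the methyl member, 0.03 e; the methoxy member, 0.21 e. Does the barrier go along with the charge on C5 at the transition state?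

Among the four members, in every pair that differs in both, the lower barrier in electronic energy above the separated molecules at ωB97M-V/def2-TZVP//B3LYP-D3(BJ)/def2-SVP in the gas phase goes with the more negative charge on C5 at the transition state.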